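`C=CC[N+:3](=[CH2:8])[O-:4].CC(C)[C:2]#[CH:1]`

We start at the board with the bonds. C8 has to form a new bond to one carbon of the triple bond, and O4 has to form a new bond to the other. In the same step C8-N3 drops to a single bond and C1-C2 goes from a triple bond to a double bond. Nothing on the board breaks outright: two bonds form, and the rest is a change of order.

Let us draw the partners. `C=CC[N+:3](=[CH2:8])[O-:4]` has C8 as its methylene end, N3 with the positive formal charge and the allyl group, and O4 with the negative formal charge. `CC(C)[C:2]#[CH:1]` has a hydrogen on C1 and the isopropyl group on C2. The allyl group carries its double bond through unchanged on both product sides, and we can leave it aside for now.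

The two ends of the triple bond are different, and that is the fork. C8 can bond to C1 and O4 to C2, and we call this the substituted carbon at oxygen path: `C=CC[N+:3](=[CH2:8])[O-:4].CC(C)[C:2]#[CH:1]>>C=CC[N:3]1[CH2:8][CH:1]=[C:2](C(C)C)[O:4]1`. Or C8 can bond to C2 and O4 to C1, the substituted carbon at carbon path: `C=CC[N+:3](=[CH2:8])[O-:4].CC(C)[C:2]#[CH:1]>>C=CC[N:3]1[CH2:8][C:2](C(C)C)=[CH:1][O:4]1`. In both, a five-membered ring closes through N3, C8, C1, C2 and O4. One ring has the isopropyl group on the carbon next to O4, the other on the carbon next to C8.

So we have three questions on the board. What do the two saddle points look like? How high is each barrier? And which of the two ring closures has the lower one?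

Take the path with C8 bonding to C1. The reacting atoms form a ring of five atoms at the transition state, and the optimised structure has lengths of 2.18 Å for C8-C1 and 2.20 Å for O4-C2 at the transition state of the substituted carbon at oxygen path. Lengths alone leave open how much bonding is there, and for that we turn to bond orders. The bond orders are of Wiberg's kind, in the IAO basis, at B3LYP-D3(BJ)/def2-SVP. C8-C1 stands at 34% of its change in bond order at the transition state of the substituted carbon at oxygen path, and O4-C2 stands at 26% of its change in bond order.

Now we redraw the saddle point with the partner turned end for end, C8 bonding to C2 and O4 to C1. Again the reacting atoms form a ring of five atoms, and here the calculation finds lengths of 2.17 Å for C8-C2 and 2.13 Å for O4-C1 at the transition state of the substituted carbon at carbon path. On the bond orders, C8-C2 stands at 35% of its change in bond order, and O4-C1 stands at 29% of its change in bond order. Where do the two saddle points lie along their paths? The transition state is early in both paths.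

That brings us to the heights, and we fix the convention for them here: the level is ωB97M-V/def2-TZVP//B3LYP-D3(BJ)/def2-SVP in the gas phase and the energies are given in electronic energy, unless something else is named; a barrier is counted from the separated molecules. Laid side by side on the board, going from the substituted carbon at oxygen path to the substituted carbon at carbon path raises the barrier in electronic energy above the separated molecules at ωB97M-V/def2-TZVP//B3LYP-D3(BJ)/def2-SVP in the gas phase by 3.2 kcal/mol, from 11.4 kcal/mol to 14.6 kcal/mol. Between the two ring closures, the substituted carbon at oxygen path is favoured over the substituted carbon at carbon path, of the paths computed.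

What about the ring products themselves, once each path has run its course? The reaction energy in electronic energy between the separate, relaxed molecules of the two sides at ωB97M-V/def2-TZVP//B3LYP-D3(BJ)/def2-SVP in the gas phase on the substituted carbon at oxygen path, -52.9 kcal/mol, is lower than that on the substituted carbon at carbon path, -49.7 kcal/mol. And the barriers at the level used for the geometries, set beside the gap we just wrote down? The barrier in electronic energy above the separated molecules at B3LYP-D3(BJ)/def2-SVP in the gas phase on the substituted carbon at oxygen path, 6.5 kcal/mol, is lower than that on the substituted carbon at carbon path, 9.2 kcal/mol.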